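What stays the same on both sides of this step is the side chain on the alkene, which ends in a thiazole ring bearing an amino group and a nitrobenzoyl group. You asked what it takes for the hydrogen on cobalt to reach the alkene, so here is the step: `[CoH:1]<-1(<-[C-:2]#[O+])(<-[C-]#[O+])(<-[P:3](c2ccccc2)(c2ccccc2)c2ccccc2)<-[CH:4](CNc2nc(N)c(C(=O)c3ccc(cc3)[N+]([O-])=O)s2)=[CH2:5]1>>[Co:1](<-[C-]#[O+])(<-[P:3](c1ccccc1)(c1ccccc1)c1ccccc1)([C@H:4](CNc1nc(N)c(C(c2ccc([N+](=O)[O-])cc2)=O)s1)[CH3:5])<-[C-:2]#[O+]`

Arrows in the drawing mark ligand atoms that lend electrons to the metal, and neighbouring carbons with arrows are held side-on as one unit. What happens here is an insertion of an alkene into a cobalt-hydrogen bond that gives the branched alkyl. The ligands of Co1 at the start include triphenylphosphine and two carbon monoxide ligands. C5-H1 forms, and Co1-H1 and Co1-C5 pass into an agostic contact. The origin of structures and energies is OrbMol v2, a neural network potential; OrbMol v2 approximates ωB97M-V/def2-TZVPD, and a small network trained at this level on similar steps corrected geometries and energies alike. The complex was treated as a singlet at all three points.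

The forecaster was given the drawing, the kind of step, the method and a note on the starting form, but no number. The forecaster reasoned that the metal began saturated and that losing the alkene's donation left an electron-poor alkyl, which made the step modestly uphill even with an agostic contact from the new methyl group recovering part of the cost. It judged that the alkene first had to turn into the plane of the bond from metal to hydride, giving up some back-donation, and that the hydrogen then had to cross to the less substituted carbon. It expected the side chain to crowd the large phosphine as the ligands reorganised. It reasoned that the carbonyls made the metal less electron-rich, which kept the hydride shift itself easy. The forecaster pictured a tight saddle in which the hydrogen had advanced well while the metal still held it firmly, with Co1-H1 stretched only slightly and C5-H1 still long.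

Now for what the calculation found. The measure is gas-phase electronic energy, from the first minimum. The step has a barrier of 11.1 kcal/mol. The barrier is that of a single starting conformer. The second minimum sits 1.1 kcal/mol below the first, and the profile gives 12.2 kcal/mol for the reverse step. For the barrier the guess was 13.0 kcal/mol, 1.9 kcal/mol too high. On end minus start the forecaster gave 6.0 kcal/mol, which is 7.1 kcal/mol too high.

Next, follow the moving atoms. At the start the alkene lies across the line from Co1 to H1, and at the transition state it is still partly turned. Co1-H1 passes from 1.47 Å through 1.48 Å at the saddle to 1.75 Å. C5-H1 is 1.66 Å in the transition state and 1.16 Å at the end. Co1-C5 passes from 2.05 Å at the start to 2.08 Å at the saddle point and to 2.20 Å at the end. The guess for C5-H1 at the transition state, 1.68 Å, lay 0.02 Å too long. For Co1-H1 in the transition state the guess came to 1.56 Å, 0.08 Å too long.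

Then turn to the rest of the framework. C4-C5 is 1.40 Å at the start, 1.41 Å at the saddle and 1.50 Å at the end. Co1-C4 goes from 2.04 Å at the saddle to 1.95 Å at the end. Co1-C2 is 1.81 Å at the start, 1.78 Å at the transition state and 1.76 Å at the end. The angle C4-Co1-H1 measures 85° in the transition state. At the start P3 stands beside H1 on Co1, and at the end it still stands beside H1. At the end H1 and C5 are held by Co1 in an agostic contact, which the drawing does not show.

Keep these last points beside the energies. One arrangement of the ligands was computed. No other reactive group of the molecule was tested. Zero-point energy is missing from the electronic energies, while a hydrogen moves in this step.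

The drawing fixed which carbon ends on cobalt, and the calculation did not choose it.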